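In `CO[C:8]([CH:6]=[CH2:2])=[CH2:7].CC[C:1]#[C:9]C(=O)OC>>CC[C:1]1=[C:9](C(=O)OC)[CH2:2][CH:6]=[C:8](OC)[CH2:7]1`, the bonds to be made are C2-C9 and C7-C1, and no bond between two atoms is broken outright.

As drawn, from left to right, this step is a Diels-Alder reaction with an alkyne as the dienophile. Turning an acyl group about its bond to the alkyne carbon can give more than one saddle point, and only one of them is given here, so its barrier is not shown to be the lowest; in a check of twelve reactions of ester and ketone alkynes (b3lyp-d3bj with def2-svp, three starts each, one group turned) two or three were found, the next about as high as the lowest on ten.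

What is the diene? `[CH2:2]=[CH:6][C:8](=[CH2:7])OC` is a chain of four carbons, C2, C6, C8 and C7, with double bonds at C2-C6 and C8-C7 and a single bond at C6-C8. Its two ends, C2 and C7, are methylene carbons. C8 carries a methoxy group, and C6 carries one hydrogen.

What is the alkyne? `CC[C:1]#[C:9]C(=O)OC` has a triple bond between C1 and C9. C1 carries an ethyl group, and C9 carries a methyl ester group.

Which end meets which? C7, the methylene beside the methoxy carbon, meets the ethyl-bearing carbon. C2 meets the ester-bearing carbon.

What stands on the right? `CC[C:1]1=[C:9](C(=O)OC)[CH2:2][CH:6]=[C:8](OC)[CH2:7]1` is one six-membered ring of carbons, in the order C1, C9, C2, C6, C8, C7. C2-C6 drops to a single bond. C8-C7 drops to a single bond. C6-C8 rises to a double bond. C9-C1, triple on the left, is a double bond here. C2 and C7 are the ring's two methylene carbons, and they separate the two double bonds.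

The comparison is of electronic energies in the gas phase; both levels are run on one set of geometries, from B3LYP-D3(BJ)/def2-SVP; reaction energies are differences between the separate, relaxed molecules of the two sides. This step's reaction energy reads -62.7 kcal/mol at M06-2X/def2-TZVP and -65.3 kcal/mol at ωB97M-V/def2-TZVP, a shift of -2.6 kcal/mol. Within the class, over 393 counted steps, shifts run from -4.7 kcal/mol to -2.4 kcal/mol in eight cases of ten, with a median of -3.6 kcal/mol; this step is among those counted and lies inside that span. As to a further step of the class, its reaction energy at M06-2X/def2-TZVP less 3.6 kcal/mol stands for the one at ωB97M-V/def2-TZVP, usually to within 1.2 kcal/mol, as far as that span reaches from the median; it is the shift's spread that the margin measures: how near either level comes to the true value is another matter. Worked on this step, -62.7 kcal/mol less 3.6 kcal/mol makes -66.3 kcal/mol; the calculation at ωB97M-V/def2-TZVP has -65.3 kcal/mol; the difference, 1.0 kcal/mol, is inside the margin; without the median shift the two values lie 2.6 kcal/mol apart.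

How often such an estimate holds was counted on some computed cases of the class; for further cases it may hold less often.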